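`CC(C)(C)[C@@H:4]([CH:1]=[CH2:2])[O:3][C:6]#[N:8]`

How far along its path does the saddle point of this step lie, and how does that stand among the steps of its class?

In the reactant, C4 carries four different groups: a tert-butyl group, one hydrogen, O3 and the vinyl group made of C1 and C2, so C4 is a stereocentre. Next to C4, C1 bears one hydrogen, and C2 is a methylene end with two hydrogens and no other group. O3 links C4 to C6, and C6 is the carbon of a cyano group, joined to N8 by a triple bond. C6 bears no hydrogen, and N8 is bonded to C6 alone. Apart from hydrogens, the tert-butyl group is the one group on the six reacting atoms, and it stands on C4, the carbon that holds O3.

The whole reaction, with these labels, is `CC(C)(C)[C@@H:4]([CH:1]=[CH2:2])[O:3][C:6]#[N:8]>>CC(C)(C)/[CH:4]=[CH:1]\[CH2:2][N:8]=[C:6]=[O:3]`.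

The step drawn here, read from left to right, is a [3,3]-sigmatropic rearrangement of an allylic cyanate or thiocyanate to an isocyanate or isothiocyanate.

Reading the two sides against each other, one bond forms and one breaks, and reactant and product are isomers. N8-C2 is the new bond: the nitrogen of the cyano group ends up on the methylene end of the vinyl group. O3-C4 breaks, and this takes the oxygen off the carbon that bears the tert-butyl group. The other four bonds that change keep their atoms and change their order as drawn. C6-O3 rises to a double bond, and C4-C1 rises to a double bond. C1-C2 drops to a single bond, and N8-C6 goes from a triple to a double bond. The product thus holds an isocyanate group, with a double bond on each side of C6, attached through N8 to C2. C2 is now a methylene group between N8 and C1. The tert-butyl group stays on C4, which now bears one hydrogen and is no stereocentre. The new double bond between C4 and C1 is drawn cis, with the tert-butyl group and C2 on the same side of it. At the saddle point the reacting atoms form a ring of six atoms, running N8, C2, C1, C4, O3, C6 and back to N8.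

Counted from the minimum at the reactant end of the path, the energies are electronic, at B3LYP-D3(BJ)/def2-SVP in the gas phase; how far a bond has come is measured by the share made of its change in Wiberg bond order from end to end of the path. 15.1 kcal/mol up to the saddle point, -28.0 kcal/mol from end to end of the path. At the saddle point N8-C2 measures 2.43 Å (bond order 0.18) and O3-C4 measures 2.08 Å (bond order 0.31). On the mean the two forming and breaking bonds have come 41% of their way at the saddle point; the 162 steps of its class computed alike show a median of 38%, eight of ten between 34% and 41%: this step lies at the upper edge of that span, within a point of its end. These steps split at their median reaction energy, -29.8 kcal/mol: the more downhill half has its saddle points at a median of 36%, the other half at 40%: in this class the bonds have come less far at the saddle points of the more downhill steps; this step is of the less downhill half. Its class beside two others computed alike, in the order of their median reaction energies; each gives that median and the median of how far the bonds have come at the saddle points: a diimide reduction of an alkene, 222 steps: -71.4 kcal/mol, 21%; this step's class, 162 steps: -29.8 kcal/mol, 38%; a Cope rearrangement, 509 steps: -2.0 kcal/mol, 49%. A next step of this step's class has 4 points to allow for around the class's median: eight of ten or more of its steps keep within that; less far the more downhill that next step is.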